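`C[C:4]1=[N+:6]([O-:7])CCC1.CO[C:3]#[C:5]C`

Keep the ring in view: five atoms, with C4, N6 and O7 from one molecule and C3 and C5 from the other. The step as drawn: `C[C:4]1=[N+:6]([O-:7])CCC1.CO[C:3]#[C:5]C>>CO[C:3]1=[C:5](C)[O:7][N:6]2CCC[C@:4]21C`. The step drawn here, read from left to right, is a 1,3-dipolar cycloaddition of a nitrone to an alkyne.

In `C[C:4]1=[N+:6]([O-:7])CCC1`, C4 bears a methyl group and is double-bonded to N6. N6 has the formal plus charge, O7 has the formal minus charge, and C4, N6 and three methylene carbons make up a five-membered ring. In `C[C:5]#[C:3]OC`, C3 and C5 are joined by a triple bond; C3 bears the methoxy group and C5 a methyl group.

Now read across to `CO[C:3]1=[C:5](C)[O:7][N:6]2CCC[C@@:4]12C`. Two bonds form, C4-C3 and O7-C5, and both lie in the ring of five. C4-N6 drops to a single bond, so the drawing gives C4 four single bonds: to its methyl group, to a ring methylene, to N6 and to C3. C3-C5 is drawn triple on the left and double on the right, with the methoxy group still on C3 and the methyl group still on C5. N6-O7 is drawn single on both sides, and N6 and O7 carry no formal charge in the drawn product. That product has two five-membered rings sharing C4-N6.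

Conventions for the path: barriers are counted from the complex of the two partners; unless something else is named they are given in electronic energy, in the gas phase, at B3LYP-D3(BJ)/def2-SVP. Also, by bond order is meant the Wiberg bond order in the IAO basis. Along the path the bonds change in one stage.

The atoms to watch are C4, C3, O7 and C5. At 1% of the stretch of the path in which the bonds change the electronic energy at B3LYP-D3(BJ)/def2-SVP in the gas phase is 10.6 kcal/mol above the complex of the two partners, with C4-C3 at 2.60 Å (bond order 0.05), O7-C5 at 2.57 Å (0.05).

Where does the transition state lie? The transition state is reached at 38% of the stretch of the path in which the bonds change.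

How high is it? The calculation gives a barrier of 19.0 kcal/mol in electronic energy above the complex of the two partners at B3LYP-D3(BJ)/def2-SVP in the gas phase. Beside it stands a barrier of 21.7 kcal/mol in electronic energy above the complex of the two partners at ωB97M-V/def2-TZVP//B3LYP-D3(BJ)/def2-SVP in the gas phase.

How far have the two forming bonds come at that saddle point? Early or late is judged here by the bond orders: on average the two forming bonds have come 31% of their way at the transition state (early under 40%, late over 60%), which makes it early; the place on the way, in per cent of the stretch, is a second measure.

Past the saddle point, look again at C4, C3, O7 and C5. At 51% of the stretch of the path in which the bonds change the electronic energy at B3LYP-D3(BJ)/def2-SVP in the gas phase is 16.3 kcal/mol above the complex of the two partners, with C4-C3 at 1.98 Å (bond order 0.53), O7-C5 at 2.07 Å (0.43).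

The point at 51% of that stretch is not the path's end: its energy stands 54.7 kcal/mol above the minimum at the product end of the path. The step comes with a reaction energy of -38.4 kcal/mol in electronic energy between the minima at the two ends of the path at B3LYP-D3(BJ)/def2-SVP in the gas phase.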